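A: The forecaster could see the structures and the bonds that change, and it could see no number from the calculation. The step as drawn is `c1(cccc(c1)Nc1[c:3]([Cl:6])nc(C(N=C(N)N)=O)c(n1)N)Cl.[NH:9]1CCCC1>>n1c(C(=O)N=C(N)N)c(N)nc([c:3]1[NH+:9]1CCCC1)Nc1cc(ccc1)Cl.[Cl-:6]`.

B: What kind of step is that?

A: The step is an attack of a neutral amine on a chlorine-bearing heteroaryl carbon.

B: So what did the forecaster weigh when it looked at the ring?

A: It reasoned that the two ring nitrogens and the carbonyl group would activate C3. It also reasoned that the ring amino group and the anilino group would donate electrons and make the ring a poorer electrophile.

B: And the incoming amine?

A: The forecaster judged that pyrrolidine would be a good nucleophile. It expected attractive contacts between the partners to lower the energy.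

B: Which side did it think would weigh heavier in the height of the barrier?

A: The forecaster concluded that the cost of an ion-pair-like structure with nothing around it should outweigh those contacts.

B: What shape did it give the transition state?

A: It pictured a tetrahedral C3 and it expected one nearly concerted step.

B: And the two changing bonds, C3-N9 and C3-Cl6?

A: It expected a strongly developed C3-N9 bond because the ring would have to accept the amine before chloride could leave. It expected a clearly stretched C3-Cl6 bond because loss of chloride should be coupled to the addition.

B: How high is the barrier in the calculation?

A: The source of both geometries and energies is the neural network potential OrbMol v2. Here, numbers mean gas-phase electronic energy, measured from the separated molecules, save where noted. The step has a 27.5 kcal/mol barrier. The blind guess of 31.0 kcal/mol for the barrier turned out 3.5 kcal/mol too high. The barrier rests on a single starting conformer.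

B: Which way does charge go between the two partners?

A: GFN2-xTB provided the Wiberg bond orders and the charges. On the ring side, the substrate has taken up charge at the transition state. On the amine side, the pyrrolidine has given up charge at the saddle point.

B: What does the new bond look like?

A: The optimised structures give C3-N9 at 1.49 Å at the product end. Next comes C3-N9 with a bond order of 0.46 at the saddle. The same picture has a C3-N9 distance of 1.86 Å in the transition structure. The forecast of 1.72 Å for C3-N9 was 0.14 Å too short.

B: And the bond that breaks?

A: Here the calculation returns C3-Cl6 of length 1.75 Å at the reactant end of the path. Next to it stands C3-Cl6 with a bond order of 0.57 at the transition state. The same picture has C3-Cl6 measuring 2.08 Å in the transition state. The forecast of 2.20 Å for C3-Cl6 turned out 0.12 Å too long. The potential mimics ωB97M-V in def2-TZVPD. The energy of the saddle point was lowered by three tenths of a kcal/mol, to agree with DFT on related steps.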